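`C=N[C:8](=O)[CH2:6][CH2:9]N`

Four atoms carry the whole change: C8, C6, C9 and H9, and at the saddle point they form a ring of four. Before any number is trusted, what has to be read from the structures? The reactant is `C=N[C:8](=O)[CH2:6][CH2:9]N`. In it the carbonyl carbon C8 is bonded to the methylene carbon C6, C6 is bonded to C9, and C9 bears the amino group and H9. The products are `N[CH:9]=[CH2:6]` and `C=N[CH:8]=O`. To get there, C9-H9 breaks and C8-H9 forms, which moves the hydrogen across to the carbonyl carbon. C6-C8 breaks, which parts the molecule into two fragments. C6-C9 rises to a double bond in the fragment that keeps the amino group.

What has to be fixed before an energy means anything? A convention: unless something else is named, an energy here is an electronic energy at B3LYP-D3(BJ)/def2-SVP in the gas phase, and a barrier is counted from the minimum at the reactant end of the path. The saddle point and the minima on both sides of it were optimised at that level, and every other level enters as a single point on those structures.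

How high is the climb at the geometry's own level? The calculation finds a barrier of 60.6 kcal/mol in electronic energy above the minimum at the reactant end of the path at B3LYP-D3(BJ)/def2-SVP in the gas phase. And where does the path end? The two minima are separated by a 20.2 kcal/mol reaction energy in electronic energy between the minima at the two ends of the path at B3LYP-D3(BJ)/def2-SVP in the gas phase.

How much of this belongs to the level chosen? The nearest neighbour by name comes next, and it returns a barrier of 61.2 kcal/mol in electronic energy above the minimum at the reactant end of the path at B3LYP/def2-SVP//B3LYP-D3(BJ)/def2-SVP in the gas phase. As for the difference, going from B3LYP-D3(BJ)/def2-SVP to B3LYP/def2-SVP//B3LYP-D3(BJ)/def2-SVP, in electronic energy in the gas phase, moves the barrier, counted from the minimum at the reactant end of the path, by 0.6 kcal/mol, which counts as about the same. For the reaction energy the same single points yield a 19.2 kcal/mol reaction energy in electronic energy between the minima at the two ends of the path at B3LYP/def2-SVP//B3LYP-D3(BJ)/def2-SVP in the gas phase.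

What happens when both the name and the basis set are exchanged? The next single points lead to a barrier of 64.5 kcal/mol in electronic energy above the minimum at the reactant end of the path at M06-2X/def2-TZVP//B3LYP-D3(BJ)/def2-SVP in the gas phase. Set against the starting value, going from B3LYP-D3(BJ)/def2-SVP to M06-2X/def2-TZVP//B3LYP-D3(BJ)/def2-SVP, in electronic energy in the gas phase, raises the barrier, counted from the minimum at the reactant end of the path, by 3.9 kcal/mol. The ends of the path then lie apart by a 21.3 kcal/mol reaction energy in electronic energy between the minima at the two ends of the path at M06-2X/def2-TZVP//B3LYP-D3(BJ)/def2-SVP in the gas phase.

One level remains to be asked. Its answer for the climb is a barrier of 64.5 kcal/mol in electronic energy above the minimum at the reactant end of the path at ωB97M-V/def2-TZVP//B3LYP-D3(BJ)/def2-SVP in the gas phase. Here too the change can be stated: going from B3LYP-D3(BJ)/def2-SVP to ωB97M-V/def2-TZVP//B3LYP-D3(BJ)/def2-SVP, in electronic energy in the gas phase, raises the barrier, counted from the minimum at the reactant end of the path, by 3.9 kcal/mol. Between the two minima this last set of single points has a 22.0 kcal/mol reaction energy in electronic energy between the minima at the two ends of the path at ωB97M-V/def2-TZVP//B3LYP-D3(BJ)/def2-SVP in the gas phase.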